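What is actually on the page before any energy enters? The step as drawn is `C[Si](C)(C)O[Si:3]C.C[SiH3:9]>>C[Si](C)(C)O[Si@H:3](C)[SiH2:9]C`. Si3 carries two groups, a methyl group and an oxygen, and that oxygen leads on to a silicon with three methyl groups. Si9 carries a methyl group and three hydrogens, and H9 is one of those hydrogens. Si3-Si9 forms, Si3-H9 forms and Si9-H9 breaks, so two bonds form and one breaks. As drawn, from left to right, this step is an insertion of a silylene into the Si-H bond of a hydrosilane. The silylene in this step bears a hetero atom on its silicon.

A sceptic wants three things settled here. How high is the saddle point between these structures? Does that height survive a change in the kind of energy quoted? And what happens to it when the count begins somewhere else? Each of these needs a height with its terms fixed: barriers are counted from the separated molecules; unless something else is named they are given in electronic energy, in the gas phase, at ωB97M-V/def2-TZVP//B3LYP-D3(BJ)/def2-SVP. On those terms the step has a barrier of 6.0 kcal/mol in electronic energy above the separated molecules at ωB97M-V/def2-TZVP//B3LYP-D3(BJ)/def2-SVP in the gas phase.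

Is a bare electronic energy the whole of what a molecule holds? Molecules vibrate even in their lowest state, and the energy held in that motion is the zero-point energy. With that term in the count, the calculation arrives at a barrier of 6.9 kcal/mol in electronic energy with zero-point energy above the separated molecules at ωB97M-V/def2-TZVP//B3LYP-D3(BJ)/def2-SVP in the gas phase. The next question concerns enthalpy, and the answer is a barrier of 6.3 kcal/mol in enthalpy above the separated molecules at ωB97M-V/def2-TZVP//B3LYP-D3(BJ)/def2-SVP in the gas phase. What of free energy? In the harmonic treatment the step has a barrier of 18.2 kcal/mol in free energy (harmonic, 1 atm) above the separated molecules at ωB97M-V/def2-TZVP//B3LYP-D3(BJ)/def2-SVP in the gas phase. Does the handling of the low modes matter? Treated after Grimme, those modes lead to a barrier of 18.9 kcal/mol in free energy (low modes after Grimme, 1 atm) above the separated molecules at ωB97M-V/def2-TZVP//B3LYP-D3(BJ)/def2-SVP in the gas phase. One further setting remains open, the standard state. The harmonic free energy at the new standard state stands at a barrier of 16.3 kcal/mol in free energy (harmonic, 1 M) above the separated molecules at ωB97M-V/def2-TZVP//B3LYP-D3(BJ)/def2-SVP in the gas phase. With the low modes treated after Grimme again, the step has a barrier of 17.0 kcal/mol in free energy (low modes after Grimme, 1 M) above the separated molecules at ωB97M-V/def2-TZVP//B3LYP-D3(BJ)/def2-SVP in the gas phase.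

Every one of these counts began at the separated molecules. Is that start beyond question? The two partners also form a complex, and that complex offers a second place to begin. Counted from there, the electronic figure is a barrier of 10.2 kcal/mol in electronic energy above the complex of the two partners at ωB97M-V/def2-TZVP//B3LYP-D3(BJ)/def2-SVP in the gas phase. The free-energy count from the same place, with the low modes after Grimme, comes to a barrier of 11.9 kcal/mol in free energy (low modes after Grimme, 1 M) above the complex of the two partners at ωB97M-V/def2-TZVP//B3LYP-D3(BJ)/def2-SVP in the gas phase.

What remains is where the step leads. The path has a reaction energy of -37.0 kcal/mol in electronic energy between the minima at the two ends of the path at ωB97M-V/def2-TZVP//B3LYP-D3(BJ)/def2-SVP in the gas phase. The same path has a reaction energy of -36.6 kcal/mol in electronic energy between the minima at the two ends of the path at B3LYP-D3(BJ)/def2-SVP in the gas phase.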